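`C[CH2:3][OH:9].COC(C)(C)[CH:2]=[O:4]>>C[CH:3]=[O:9].COC(C)(C)[CH2:2][OH:4]`

`C[CH2:3][OH:9].CC(C)(c1ccco1)[CH:2]=[O:4]>>C[CH:3]=[O:9].CC(C)(c1ccco1)[CH2:2][OH:4]`

The two reactions drawn here belong to one class: read from left to right, each is an uncatalysed transfer of two hydrogens from an alcohol to a carbonyl group.

The methoxy member and the 2-furyl member share one hydrogen source, ethanol, whose carbon C3 bears the oxygen O9 and the hydrogen H3, while O9 bears the hydrogen H9. The partner in each reaction is an aldehyde: its carbonyl carbon C2 carries one hydrogen and is double-bonded to O4, and C2 is attached to a carbon that also bears two methyl groups. In both reactions two bonds form, H3-C2 and H9-O4, and two bonds break, H3-C3 and O9-H9. C3-O9 rises to a double bond and C2-O4 drops to a single bond. The one group that is changed is the third substituent on the carbon attached to C2. In the methoxy member it is a methoxy group, bound through its oxygen; in the 2-furyl member it is a five-membered ring of four carbons and one oxygen, bound through the ring carbon next to that oxygen. This group therefore stands on the atom next to C2, an atom where no bond forms or breaks. Each reaction gives acetaldehyde from ethanol and a primary alcohol from the aldehyde, with the former H3 on C2 and the former H9 on O4.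

Gaps of 1.0 kcal/mol or less are left uncalled; the zero of both barriers is the separated molecules; the energies at both levels rest on the geometries optimised at B3LYP-D3(BJ)/def2-SVP; the barriers are given in electronic energy, in the gas phase. For the methoxy member the barrier at B3LYP/def2-SVP is 21.8 kcal/mol, for the 2-furyl member it is 23.0 kcal/mol: the methoxy member has the lower barrier, by 1.2 kcal/mol. The methoxy member's barrier stands at 16.6 kcal/mol and the 2-furyl member's at 17.0 kcal/mol at B3LYP-D3(BJ)/def2-SVP; at 0.4 kcal/mol apart the two are too close to call. From B3LYP/def2-SVP to B3LYP-D3(BJ)/def2-SVP the methoxy member's barrier moves by -5.2 kcal/mol and the 2-furyl member's by -6.0 kcal/mol; the 2-furyl member's barrier less the methoxy member's makes a gap of +1.2 kcal/mol before the change and of +0.4 kcal/mol after, a move of 0.8 kcal/mol. For the 271 pairs counted in this class, which 267 reactions make up, by size, the median move is 5.4 kcal/mol for a barrier and 0.6 kcal/mol for a gap, and eight gaps of ten move by 1.1 kcal/mol or less; the order that is called at B3LYP/def2-SVP, in 164 pairs, stands at B3LYP-D3(BJ)/def2-SVP in 131, is turned round in none and is too close to call in 33; the class's count takes in this pair too. Turning to a further pair of the class, carry the gap over from B3LYP/def2-SVP to B3LYP-D3(BJ)/def2-SVP unchanged and allow 1.1 kcal/mol, which covers eight cases of ten; the barriers themselves move at least twice as far: 5.4 kcal/mol in the median against 0.6 kcal/mol; these numbers leave aside how near either level comes to the truth. The gap of this pair moves by 0.8 kcal/mol, which lies within the 1.1 kcal/mol that covers eight cases of ten; the methoxy member has the lower barrier at B3LYP/def2-SVP; at B3LYP-D3(BJ)/def2-SVP the two are too close to call.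

How often such an estimate holds was counted on some computed cases of the class; for further cases it may hold less often.

With the geometries unchanged, a better level, ωB97M-V/def2-TZVP, gives barriers of 25.7 kcal/mol for the methoxy member and 25.6 kcal/mol for the 2-furyl member.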